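I start with the groups. Here is the step as drawn: `C[c:1]1[n:4][n:3][cH:2][n:10][n:7]1.Br[C:6]#[CH:8]>>C[C@:1]12[N:4]=[N:3][C@H:2]([N:10]=[N:7]1)[CH:8]=[C:6]2Br`. In the six-membered ring of `C[c:1]1[n:4][n:3][cH:2][n:10][n:7]1`, C1 carries the methyl group and C2 carries a hydrogen. Each of these two carbons sits between two ring nitrogens: N4 and N7 at C1, N3 and N10 at C2. In `[CH:8]#[C:6]Br`, C6 carries the bromine and C8 a hydrogen. In `C[C@:1]12[N:7]=[N:10][C@H:2]([CH:8]=[C:6]1Br)[N:3]=[N:4]2`, C1-C6 and C2-C8 are new bonds. N4-N3 and N7-N10 are drawn as double bonds there. C6-C8 is a triple bond on the left and a double bond on the right.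

As drawn, from left to right, this step is a Diels-Alder reaction of an azine with an alkyne.

The saddle point and the minima on both sides were optimised at B3LYP-D3(BJ)/def2-SVP. Every other level here is a single point on those geometries. Three questions are open. How high is the barrier at the geometry's own level? What does each other level give? How far does each one stand from the geometry's own number?

Unless something else is named, an energy here is an electronic energy at B3LYP-D3(BJ)/def2-SVP in the gas phase and a barrier is counted from the separated molecules. I begin with the geometry's own level, and the step has a 15.5 kcal/mol barrier above the separated molecules, in electronic energy at B3LYP-D3(BJ)/def2-SVP in the gas phase.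

Now the other basis set. The calculation arrives at a 14.1 kcal/mol barrier above the separated molecules, in electronic energy at B3LYP-D3(BJ)/6-31G(d)//B3LYP-D3(BJ)/def2-SVP in the gas phase.

Now another functional on the original basis set. The step carries a 13.3 kcal/mol barrier above the separated molecules, in electronic energy at PBE0-D3(BJ)/def2-SVP//B3LYP-D3(BJ)/def2-SVP in the gas phase.

Now a further functional on that basis set. Here I read a 20.3 kcal/mol barrier above the separated molecules, in electronic energy at ωB97X-D/def2-SVP//B3LYP-D3(BJ)/def2-SVP in the gas phase.

One level remains, with a new functional and a new basis set. It brings a 20.1 kcal/mol barrier above the separated molecules, in electronic energy at ωB97M-V/def2-TZVP//B3LYP-D3(BJ)/def2-SVP in the gas phase.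

Now the reaction energies, in the same order. I begin with a reaction energy of -45.3 kcal/mol between the separate, relaxed molecules of the two sides, in electronic energy at B3LYP-D3(BJ)/def2-SVP in the gas phase. Next stands a reaction energy of -48.8 kcal/mol between the separate, relaxed molecules of the two sides, in electronic energy at B3LYP-D3(BJ)/6-31G(d)//B3LYP-D3(BJ)/def2-SVP in the gas phase. Then comes a reaction energy of -53.6 kcal/mol between the separate, relaxed molecules of the two sides, in electronic energy at PBE0-D3(BJ)/def2-SVP//B3LYP-D3(BJ)/def2-SVP in the gas phase. After that I have a reaction energy of -46.1 kcal/mol between the separate, relaxed molecules of the two sides, in electronic energy at ωB97X-D/def2-SVP//B3LYP-D3(BJ)/def2-SVP in the gas phase. The series closes with a reaction energy of -44.7 kcal/mol between the separate, relaxed molecules of the two sides, in electronic energy at ωB97M-V/def2-TZVP//B3LYP-D3(BJ)/def2-SVP in the gas phase.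

Back to the barrier, and to the third question. I keep the same order of levels. I take the basis set change to begin with: in electronic energy in the gas phase, the change from B3LYP-D3(BJ)/def2-SVP to B3LYP-D3(BJ)/6-31G(d)//B3LYP-D3(BJ)/def2-SVP lowers the barrier, counted from the separated molecules, by 1.4 kcal/mol. For the next level, in electronic energy in the gas phase, the change from B3LYP-D3(BJ)/def2-SVP to PBE0-D3(BJ)/def2-SVP//B3LYP-D3(BJ)/def2-SVP lowers the barrier, counted from the separated molecules, by 2.2 kcal/mol. I move on to the level after that, where in electronic energy in the gas phase, the change from B3LYP-D3(BJ)/def2-SVP to ωB97X-D/def2-SVP//B3LYP-D3(BJ)/def2-SVP raises the barrier, counted from the separated molecules, by 4.8 kcal/mol. One shift remains: in electronic energy in the gas phase, the change from B3LYP-D3(BJ)/def2-SVP to ωB97M-V/def2-TZVP//B3LYP-D3(BJ)/def2-SVP raises the barrier, counted from the separated molecules, by 4.6 kcal/mol.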